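`[CH:4]#[N+:9][CH2-:6].N#CC[CH:7]=[CH2:2]>>N#CC[C@H:7]1[CH:4]=[N:9][CH2:6][CH2:2]1`

`[CH:4]#[N+:9][CH2-:6].CNC(=O)[CH:7]=[CH2:2]>>CNC(=O)[C@H:7]1[CH:4]=[N:9][CH2:6][CH2:2]1`

Taken from left to right as drawn, each of the two reactions is a 1,3-dipolar cycloaddition of a nitrile ylide to an alkene.

In the cyanomethyl member and the methylcarbamoyl member alike, the left-hand side holds the same nitrile ylide, `[CH:4]#[N+:9][CH2-:6]`, with the atom chain C4, N9, C6, beside a terminal alkene whose double bond is C7-C2. The right-hand side of each is one molecule, a five-membered ring of C7, C4, N9, C6 and C2. Two bonds form, C4-C7 and C6-C2, and none is broken as drawn. C7-C2 drops to a single bond, and the triple bond between C4 and N9 appears as a double bond in the ring. The one change of group is on C7, an atom whose bonds change: a cyanomethyl group in the cyanomethyl member, a methylcarbamoyl group, bound through its carbonyl carbon, in the methylcarbamoyl member. It stands on C7 on both sides: on the alkene carbon at the left, on the ring carbon bonded to C4 at the right.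

Which member has the lower, that is the more negative, reaction energy is said only for differences above 1.0 kcal/mol; one definition serves both members: right-hand side less left-hand side, taken between the separate, relaxed molecules of the two sides; what is compared throughout is the electronic reaction energy at B3LYP-D3(BJ)/def2-SVP; in the solvent model no structure is relaxed again: reactants and products stand as optimised in the gas phase. The cyanomethyl member's reaction energy in the gas phase amounts to -70.5 kcal/mol, the methylcarbamoyl member's to -69.7 kcal/mol; the two differ by 0.8 kcal/mol: too close to call. The reaction energies in a conductor-like polarizable continuum model of toluene are -70.5 kcal/mol (the cyanomethyl member) and -69.2 kcal/mol (the methylcarbamoyl member); the difference comes to 1.3 kcal/mol, and the lower value belongs to the cyanomethyl member. The difference, the methylcarbamoyl member's reaction energy less the cyanomethyl member's, is what a formal exchange would cost or give: the methylcarbamoyl member's reaction forwards together with the cyanomethyl member's backwards. On going from the gas phase to the conductor-like model of toluene the reaction energy of the cyanomethyl member shifts by 0.0 kcal/mol, the one of the methylcarbamoyl member by +0.5 kcal/mol; that takes the difference from +0.8 kcal/mol to +1.3 kcal/mol: a change of 0.5 kcal/mol. In this class, where 328 pairs of 315 reactions are counted, the median shift of a reaction energy is 0.3 kcal/mol in size, the median change of a difference 0.2 kcal/mol; eight in ten differences change by 0.3 kcal/mol or less; for the 225 pairs that can be ranked in the gas phase, the ranking in the conductor-like model of toluene is the same in 220, reversed in none and too close to call in 5; this pair was itself counted for the class. Looking ahead to the next pair of this class, take the difference in the conductor-like model of toluene to be its value in the gas phase: within 0.3 kcal/mol of that value eight times out of ten; the ranking is kept in 220 of 225 ranked pairs; for a single reaction energy the median shift is 0.3 kcal/mol: above a difference's 0.2 kcal/mol, yet under twice that; what is measured is the change of medium, not the error of the continuum model. For this pair the rule is off by 0.5 kcal/mol, a miss outside the 0.3 kcal/mol that covers eight pairs in ten; in the gas phase no lower member can be named, while in the conductor-like model of toluene the cyanomethyl member lies lower.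

How often such an estimate holds was counted on some computed cases of the class; for further cases it may hold less often.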